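Start with the drawing, `FC(F)(F)/[CH:4]=[CH:2]/[CH:6]=[CH2:5].O=C[C:1](F)=[CH2:9]>>O=C[C@@:1]1(F)[CH2:5][CH:6]=[CH:2][C@H:4](C(F)(F)F)[CH2:9]1`, and read off the groups. What sits on the atoms that react? C4 carries the trifluoromethyl group, and the methylene end C5 stands at the far end of the same four-carbon chain. In the partner, C1 carries both a fluorine and the formyl group, and C9 is a methylene end. Which bonds change? C5-C1 and C4-C9 form, so a six-membered ring closes in the product. C6-C2 rises to a double bond, while C5-C6, C2-C4 and C1-C9 each drop to a single bond.

The step drawn here, read from left to right, is a Diels-Alder reaction. The saddle point here is the exo one, with formyl as the reference group, and it is s-cis; its reacting atoms form a ring of six atoms. That saddle point and the minima on both sides were optimised at B3LYP-D3(BJ)/def2-SVP, and every other level is a single point on those geometries.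

So you have two open questions. How high is the barrier at each level? And what does each level make of the reaction energy? What follows is electronic energy at B3LYP-D3(BJ)/def2-SVP in the gas phase, with each barrier counted from the separated molecules, wherever nothing else is named.

Three of the levels you will meet share one functional and differ in basis set, and the fourth brings another functional. Take the shifts in that order. With the first basis set, in electronic energy in the gas phase, the change from B3LYP-D3(BJ)/def2-SVP to M06-2X/6-31G(d)//B3LYP-D3(BJ)/def2-SVP raises the barrier, counted from the separated molecules, by 2.5 kcal/mol. With the second, in electronic energy in the gas phase, the change from B3LYP-D3(BJ)/def2-SVP to M06-2X/6-311+G(d,p)//B3LYP-D3(BJ)/def2-SVP raises the barrier, counted from the separated molecules, by 4.4 kcal/mol. With the third, in electronic energy in the gas phase, the change from B3LYP-D3(BJ)/def2-SVP to M06-2X/def2-TZVP//B3LYP-D3(BJ)/def2-SVP raises the barrier, counted from the separated molecules, by 6.1 kcal/mol. For the other functional, in electronic energy in the gas phase, the change from B3LYP-D3(BJ)/def2-SVP to ωB97X-D/6-311+G(d,p)//B3LYP-D3(BJ)/def2-SVP raises the barrier, counted from the separated molecules, by 6.9 kcal/mol.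

What are the barriers themselves? The calculation starts you on a barrier that comes to 10.6 kcal/mol above the separated molecules, in electronic energy at B3LYP-D3(BJ)/def2-SVP in the gas phase. Then you meet a barrier that comes to 13.1 kcal/mol above the separated molecules, in electronic energy at M06-2X/6-31G(d)//B3LYP-D3(BJ)/def2-SVP in the gas phase. Next stands a barrier that comes to 15.0 kcal/mol above the separated molecules, in electronic energy at M06-2X/6-311+G(d,p)//B3LYP-D3(BJ)/def2-SVP in the gas phase. The third basis set brings a barrier that comes to 16.7 kcal/mol above the separated molecules, in electronic energy at M06-2X/def2-TZVP//B3LYP-D3(BJ)/def2-SVP in the gas phase. The other functional brings a barrier that comes to 17.5 kcal/mol above the separated molecules, in electronic energy at ωB97X-D/6-311+G(d,p)//B3LYP-D3(BJ)/def2-SVP in the gas phase.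

Now the reaction energies, in the same order. You begin with a reaction energy that comes to -48.0 kcal/mol between the separate, relaxed molecules of the two sides, in electronic energy at B3LYP-D3(BJ)/def2-SVP in the gas phase. Then comes a reaction energy that comes to -54.2 kcal/mol between the separate, relaxed molecules of the two sides, in electronic energy at M06-2X/6-31G(d)//B3LYP-D3(BJ)/def2-SVP in the gas phase. Next is a reaction energy that comes to -50.5 kcal/mol between the separate, relaxed molecules of the two sides, in electronic energy at M06-2X/6-311+G(d,p)//B3LYP-D3(BJ)/def2-SVP in the gas phase. The third basis set brings a reaction energy that comes to -47.8 kcal/mol between the separate, relaxed molecules of the two sides, in electronic energy at M06-2X/def2-TZVP//B3LYP-D3(BJ)/def2-SVP in the gas phase. For the other functional you read a reaction energy that comes to -49.9 kcal/mol between the separate, relaxed molecules of the two sides, in electronic energy at ωB97X-D/6-311+G(d,p)//B3LYP-D3(BJ)/def2-SVP in the gas phase.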